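The part that moves in `OC[c:8]1ccc[cH:4][c:6]1-[n:9]1[n:7]nc([c:2]1[NH2:3])-c1onc(n1)-c1sccc1` (compound P) is the N9-C6 bond, which ties a triazole ring, through its nitrogen N9, to a benzene ring at C6. The part that moves in `[c:17]1([n:10][nH]c(=S)[n:12]1[CH2:11]c1ccccc1)-[c:14]1[cH:13]c(cc[c:15]1[OH:16])OC` (compound Q) is the C14-C17 bond, which ties a benzene ring at C14 to a triazole ring through its carbon C17. In each the step is a biaryl-type turn through the plane. Alike at the axis: a benzene ring on one side, a triazole ring on the other, and ring atoms flanking both ends of the bond. Behind both energies and geometries stands a neural network potential, OrbMol v2. The difference at the axis: the triazole end is a nitrogen in compound P and a carbon in compound Q.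

Now the flanking atoms, compound P first. Around N9-C6 of compound P, N7 is bare, C2 bears an amino group, C4 bears a hydrogen and C8 bears a methylene carbon. In the flat form of compound P C2 lines up with C4, and N7 with C8. Away from the axis, an oxadiazole ring bearing a thiophene ring hangs on the other triazole carbon, and the methylene carbon at C8 carries a hydroxy group. Next I follow the geometry from the start through the saddle point to the end. At the start the angle between the two ring planes of compound P is about 55°, at the transition state 10°, at the end about 55°. At the saddle point, where C2 of compound P meets C4, H3···H4 is down to 1.79 Å. A turn about N3-C2 of compound P comes with the motion. Barriers count from the starting minimum, in gas-phase electronic energy. The path passes a saddle point 10.1 kcal/mol above the start for compound P. Each barrier comes from one starting conformer only. The end of compound P lies 1.7 kcal/mol above the start.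

Compound Q next, in the same reading order. Next to the axis of compound Q, C15 bears a hydroxy group, C13 bears a hydrogen, N12 bears a methylene carbon and N10 is bare. In the flat form of compound Q C15 lines up with N10, and C13 with N12. Away from the axis, the triazole ring carries a sulfur on its far carbon, the methylene carbon at N12 leads to a phenyl ring, and the benzene ring holds a methoxy group. The angle between the two ring planes of compound Q is about 35° at the start, 2° at the saddle point and about 40° at the end. Where C15 of compound Q passes N10, H16···N10 closes to 1.76 Å at the saddle point. The group joined through N12-C11 of compound Q turns as well. The path here runs over a saddle point 1.7 kcal/mol above the start for compound Q. The end minus the start of compound Q comes to 0.2 kcal/mol, and the two count as level. A single transition state was computed per molecule, and more may exist.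

Which of the two costs more to turn? The barrier of compound P is 8.4 kcal/mol higher than that of compound Q. Back at the drawings, the rings, the flanking atoms and the far groups all change from compound P to compound Q. These are different molecules, so a gap in barrier need not come from the axis alone. A last line for the method section of these notes. The potential approximates ωB97M-V in def2-TZVPD.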